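Notes to self: the bonds to make and break, by atom label, start from this drawing: `[CH:2]#[N+:8][O-:3].FC(F)(F)[CH:6]=[O:1]>>FC(F)(F)[C@@H:6]1[O:3][N:8]=[CH:2][O:1]1`.

As drawn, from left to right, this step is a 1,3-dipolar cycloaddition of a nitrile oxide to a carbonyl group.

Two molecules stand on the left. `[CH:2]#[N+:8][O-:3]` is the parent nitrile oxide: C2 is a terminal carbon with one hydrogen and a triple bond to N8, the formal plus charge is on N8, and the formal minus charge is on O3. `FC(F)(F)[CH:6]=[O:1]` is trifluoroacetaldehyde: its carbonyl carbon C6 has a double bond to O1 and bears the trifluoromethyl group and one hydrogen. The right side is one molecule, `FC(F)(F)[C@@H:6]1[O:3][N:8]=[CH:2][O:1]1`, a five-membered ring.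

Two bonds form: C2-O1 and O3-C6. No bond breaks outright. C2-N8 goes from triple to double, and O1-C6 drops to a single bond. The formal charges on N8 and O3 are gone on the product side. In the ring, C6 stands between O1 and O3. C6 is a stereocentre in the product, drawn with one configuration.

A reaction energy here is the product side's energy less the reactant side's, taken between the separate, relaxed molecules of the two sides; the class is one in which two molecules become one; the geometries, the harmonic frequencies and the energies all come from one level, B3LYP-D3(BJ)/def2-SVP in the gas phase; the free energies refer to 298.15 K and to ideal gases at 1 atm each; by the entropy term is meant minus the temperature times the step's change of entropy: plus where entropy falls, minus where it rises. For this step the calculation gives a reaction energy of -36.8 kcal/mol in electronic energy and of -19.7 kcal/mol in free energy: its correction is +17.1 kcal/mol. One molecule is left where two moved and turned freely, their lost motion now vibration: the entropy term alone comes to +13.7 kcal/mol; beside the entropy term stands +3.4 kcal/mol of zero-point energy and thermal enthalpy. Whatever the class, over 30,148 computed steps in which two molecules become one, the largest with 28 non-hydrogen atoms, the median of the corrections is +18.1 kcal/mol and four in five fall between +16.0 kcal/mol and +19.8 kcal/mol; a step of an unknown class can go by the rule by the count of molecules: add 18.1 kcal/mol to its electronic reaction energy, with a margin of 2.1 kcal/mol. That count is mostly of cycloadditions, though, and a whole class of any kind can lie outside its margin, often at about 15 kcal/mol. Counting this class alone, 75 steps give a median correction of +17.4 kcal/mol, four in five between +16.2 kcal/mol and +18.4 kcal/mol; this step lies inside that range. The reaction energy in free energy of a further step of this class is estimated as its electronic reaction energy plus 17.4 kcal/mol, the margin being 1.2 kcal/mol (that range's widest reach from the median: at least four in five of the counted corrections are inside that margin); a margin here is on the correction alone, not on the reaction energy's own accuracy. Here the rule by the count of molecules yields -18.7 kcal/mol and the calculation -19.7 kcal/mol: a gap of 1.0 kcal/mol, inside that rule's margin of 2.1 kcal/mol. The class's rule, worked likewise: -36.8 kcal/mol plus 17.4 kcal/mol gives -19.4 kcal/mol, and that lies 0.3 kcal/mol from the computed -19.7 kcal/mol, inside the class's margin of 1.2 kcal/mol; on this step the class's rule is the closer of the two.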